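Take `Oc1ccc2c(cccc2)c1/N=N/[c:3]1[c:11]([cH:7][cH:8][c:6]2ccccc21)[O:2][CH2:9][CH:1]=[CH2:10]>>[C@H:7]1([C:11]([C:3](/N=N/c2c3ccccc3ccc2O)=c2[c:6](cccc2)=[CH:8]1)=[O:2])[CH2:10][CH:1]=[CH2:9]` and name the bonds: C10-C7 has to be made and C9-O2 has to be broken. The drawing shows the Claisen rearrangement of an allyl aryl ether. What can you read off the drawing? In the reactant, O2 sits on the ring carbon C11 and carries C9, C9 is bonded to C1, and C1 is doubly bonded to the terminal carbon C10. C7 is the ring carbon next to C11 and bears a hydrogen. The other neighbour of C11 is C3, and C3 bears the azo group that links the two ring systems.

Now look at the product. C7 carries C10 as well as its hydrogen, and O2 is a carbonyl oxygen on C11. C10-C1 turns into a single bond, while C1-C9 and O2-C11 each rise to a double bond. In the ring, C11-C7, C7-C8 and C11-C3 drop to single bonds, and C8-C6 becomes a double bond.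

So what is open? How long are C10-C7 and C9-O2 in the transition structure? How far has each bond changed there? How large is the barrier, and where does the step come out?

Begin with the two drawn bonds. For the bond being broken, the calculation finds C9-O2 measuring 1.44 Å at the start of the path. Next comes 2.10 Å for C10-C7 and 2.12 Å for C9-O2 in the transition state. For the new bond, the computed structure has C10-C7 measuring 1.57 Å at the product end.

How far has each bond changed? To answer in numbers, the Wiberg bond orders are those of GFN2-xTB. The two drawn bonds carry a C10-C7 bond order of 0.38 at the saddle point and a C9-O2 bond order of 0.27. What about the allyl group? It carries a C1-C9 bond order of 1.53 and a C10-C1 bond order of 1.40. Around C11 you find an O2-C11 bond order of 1.46 and a C11-C7 bond order of 1.13. Around C8 come a C7-C8 bond order of 1.31 and a C8-C6 bond order of 1.41. And the bond from C11 to C3, the carbon with the azo group? The computation finds a C11-C3 bond order of 1.18.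

Now the energies: barriers count from the starting minimum, in gas-phase electronic energy, unless said otherwise. A neural network potential named OrbMol v2 supplied geometries and energies. What is the barrier? In the calculation the reactant faces a barrier that comes to 40.7 kcal/mol. And where does the step come out? The computed answer is a 19.0 kcal/mol reaction energy between the path's two minima. The barrier belongs to one initial conformer. The potential imitates ωB97M-V with def2-TZVPD. The energy of the saddle point was lowered by three tenths of a kcal/mol, a shift fitted to DFT on related steps.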